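What has to be known about a step before anyone quotes a barrier for it? Begin with the structures: `CC[N+:5](=[CH2:7])[O-:4].C[CH:6]=[CH2:1]>>CC[N:5]1[CH2:7][CH2:1][C@H:6](C)[O:4]1`. The nitrogen N5 bears an ethyl group and the formal positive charge, O4 is bonded to it and carries the formal negative charge, and C7 is a methylene end double-bonded to N5. On the other partner, C6 bears a methyl group and C1 is a methylene end double-bonded to C6. As drawn, from left to right, this step is a 1,3-dipolar cycloaddition of a nitrone to an alkene.

What must change can be read from the drawing. Two bonds form, C7-C1 between the two methylene ends and O4-C6 between the oxygen and the carbon with the methyl group. C7-N5 drops to a single bond, and C1-C6 drops to a single bond. The product as drawn is a ring of five atoms, N5, C7, C1, C6 and O4, with the ethyl group on N5 and the methyl group on C6.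

A drawing holds no energy. Which level stands behind a number, then? The saddle point and the minima on both sides were optimised at B3LYP-D3(BJ)/def2-SVP, and each other level named below is a single point on those geometries. At the saddle point the reacting atoms form a ring of five atoms, and this saddle point is the exo one. How high is the barrier, and how much energy separates the two sides? How far does each number differ when another level is applied to those geometries?

The level is B3LYP-D3(BJ)/def2-SVP in the gas phase, the energies are given in electronic energy and a barrier is counted from the separated molecules, unless something else is named. The calculation finds a barrier of 6.1 kcal/mol at B3LYP-D3(BJ)/def2-SVP in the gas phase, in electronic energy, above the separated molecules for this step. The two sides of the step come with a -32.4 kcal/mol reaction energy at B3LYP-D3(BJ)/def2-SVP in the gas phase, in electronic energy, between the separate, relaxed molecules of the two sides.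

Those numbers belong to one level. What does B3LYP/6-31G(d) make of the same saddle point? The step then shows a barrier of 12.1 kcal/mol at B3LYP/6-31G(d)//B3LYP-D3(BJ)/def2-SVP in the gas phase, in electronic energy, above the separated molecules. Its two sides come with a -29.3 kcal/mol reaction energy at B3LYP/6-31G(d)//B3LYP-D3(BJ)/def2-SVP in the gas phase, in electronic energy, between the separate, relaxed molecules of the two sides. What is the shift against the geometry's own level? In electronic energy in the gas phase, the change from B3LYP-D3(BJ)/def2-SVP to B3LYP/6-31G(d)//B3LYP-D3(BJ)/def2-SVP raises the barrier, counted from the separated molecules, by 6.0 kcal/mol.

Now keep that basis set and change the functional: what does M06-2X/6-31G(d) report? Here the step has a barrier of 7.6 kcal/mol at M06-2X/6-31G(d)//B3LYP-D3(BJ)/def2-SVP in the gas phase, in electronic energy, above the separated molecules. For the two sides there stands a -43.1 kcal/mol reaction energy at M06-2X/6-31G(d)//B3LYP-D3(BJ)/def2-SVP in the gas phase, in electronic energy, between the separate, relaxed molecules of the two sides. The shift has to be asked for again. In electronic energy in the gas phase, the change from B3LYP-D3(BJ)/def2-SVP to M06-2X/6-31G(d)//B3LYP-D3(BJ)/def2-SVP raises the barrier, counted from the separated molecules, by 1.5 kcal/mol.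

One level remains, ωB97X-D/def2-SVP, which returns to the basis set of the geometry's own level. What does it report? The saddle point comes out with a barrier of 8.6 kcal/mol at ωB97X-D/def2-SVP//B3LYP-D3(BJ)/def2-SVP in the gas phase, in electronic energy, above the separated molecules. The two sides carry a -38.9 kcal/mol reaction energy at ωB97X-D/def2-SVP//B3LYP-D3(BJ)/def2-SVP in the gas phase, in electronic energy, between the separate, relaxed molecules of the two sides. And its shift? In electronic energy in the gas phase, the change from B3LYP-D3(BJ)/def2-SVP to ωB97X-D/def2-SVP//B3LYP-D3(BJ)/def2-SVP raises the barrier, counted from the separated molecules, by 2.5 kcal/mol.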